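Study notes on one step, with the drawing in front of me: `[CH2:2]=[CH:9][CH:7]=[O:4].CC(C)O[CH:6]=[C:8](C)C>>CC(C)O[C@H:6]1[O:4][CH:7]=[CH:9][CH2:2][C:8]1(C)C`. C2 is a methylene end, double-bonded to C9, and C9 is joined to C7, the aldehyde carbon, which carries O4. In the other molecule C6 carries one hydrogen and the isopropoxy group through its oxygen, while C8 carries two methyl groups and no hydrogen. As drawn, from left to right, this step is a hetero-Diels-Alder reaction of a heterodiene with an alkene.

Two bonds form, C2-C8 and O4-C6, so a ring of six atoms closes with C6, O4, C7, C9, C2 and C8 in it. C7-O4 drops to a single bond, C2-C9 drops to a single bond and C8-C6 drops to a single bond, while C9-C7 rises to a double bond. In the product C8 keeps its two methyl groups and C6 bears both O4 and the isopropoxy group. The saddle point here is the exo one, with isopropoxy as the reference group.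

How high is the climb to get there? From the structures one would expect the oxygen on C6 to push electron density onto C8. The forecaster reasoned that the two methyl groups on C8 would add to that push and ease the step. It expected the bond to a fully substituted carbon to cost energy against that, and it guessed a barrier somewhat above that of a plain enol ether. The forecaster reasoned that turning pi bonds into sigma bonds should release energy, with a strong carbon-oxygen bond among the new ones. It expected the new quaternary carbon and the lost conjugation of the aldehyde to trim that gain.

For everything from here on, here the level is ωB97M-V/def2-TZVP//B3LYP-D3(BJ)/def2-SVP in the gas phase, energies are told in electronic energy and a barrier is measured from the separated molecules, save where something else is named. The calculation arrives at a barrier of 16.5 kcal/mol in electronic energy above the separated molecules at ωB97M-V/def2-TZVP//B3LYP-D3(BJ)/def2-SVP in the gas phase. The blind forecast of 22.0 kcal/mol for the barrier in electronic energy above the separated molecules at ωB97M-V/def2-TZVP//B3LYP-D3(BJ)/def2-SVP in the gas phase proved 5.5 kcal/mol too high.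

Now the method. One set of structures, the saddle point and the minima on both sides as optimised at B3LYP-D3(BJ)/def2-SVP, gives a barrier in electronic energy above the separated molecules in the gas phase of 9.6 kcal/mol at B3LYP-D3(BJ)/def2-SVP, 10.4 kcal/mol at B3LYP-D3(BJ)/6-31G(d), 14.2 kcal/mol at M06-2X/6-311+G(d,p), 16.3 kcal/mol at M06-2X/def2-TZVP and 16.5 kcal/mol at ωB97M-V/def2-TZVP. Taking the shifts one by one, with B3LYP-D3(BJ)/def2-SVP as the reference, B3LYP-D3(BJ)/6-31G(d)//B3LYP-D3(BJ)/def2-SVP moves the barrier, counted from the separated molecules, by no more than 0.8 kcal/mol, in electronic energy in the gas phase: the two values count as about the same. Next, with B3LYP-D3(BJ)/def2-SVP as the reference, M06-2X/6-311+G(d,p)//B3LYP-D3(BJ)/def2-SVP gives a barrier, counted from the separated molecules, that is 4.6 kcal/mol higher, in electronic energy in the gas phase. And for the third, with B3LYP-D3(BJ)/def2-SVP as the reference, M06-2X/def2-TZVP//B3LYP-D3(BJ)/def2-SVP gives a barrier, counted from the separated molecules, that is 6.7 kcal/mol higher, in electronic energy in the gas phase.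

Solvent comes last. Going from the gas phase to a conductor-like polarizable continuum model of acetonitrile at B3LYP-D3(BJ)/def2-SVP, in electronic energy, raises the barrier, counted from the separated molecules, by 1.7 kcal/mol, and going from the gas phase to the SMD (solvation model based on density) continuum model of acetonitrile at B3LYP-D3(BJ)/def2-SVP, in electronic energy, raises the barrier, counted from the separated molecules, by 1.6 kcal/mol. The other solvent gets the same treatment. Going from the gas phase to a conductor-like polarizable continuum model of toluene at B3LYP-D3(BJ)/def2-SVP, in electronic energy, moves the barrier, counted from the separated molecules, by 1.0 kcal/mol: the two values count as about the same, and going from the gas phase to the SMD (solvation model based on density) continuum model of toluene at B3LYP-D3(BJ)/def2-SVP, in electronic energy, raises the barrier, counted from the separated molecules, by 1.5 kcal/mol.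

Where does the step lead? The path closes with a reaction energy that comes to -32.4 kcal/mol in electronic energy between the minima at the two ends of the path at ωB97M-V/def2-TZVP//B3LYP-D3(BJ)/def2-SVP in the gas phase. The same path also carries a reaction energy that comes to -28.3 kcal/mol in electronic energy between the minima at the two ends of the path at B3LYP-D3(BJ)/def2-SVP in the gas phase. The calculation reaches a reaction energy that comes to -36.2 kcal/mol in electronic energy between the separate, relaxed molecules of the two sides at ωB97M-V/def2-TZVP//B3LYP-D3(BJ)/def2-SVP in the gas phase. As for where the step lands, the blind forecast of -25.0 kcal/mol for the reaction energy in electronic energy between the separate, relaxed molecules of the two sides at ωB97M-V/def2-TZVP//B3LYP-D3(BJ)/def2-SVP in the gas phase proved 11.2 kcal/mol too high.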